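Let us put the step on the board: `O=C([O-:1])[C@]1(N2C(=O)[C@H](CO2)NC(C)=O)OC(CC1)=O.C=C[CH2:6][Br:7]>>C1C[C@](OC1=O)(N1OC[C@@H](C1=O)NC(C)=O)C(=O)[O:1][CH2:6]C=C.[Br-:7]`. What happens here is a halide displacement at carbon by a carboxylate.

The forecaster thought that O1 would attack C6 from the back and expel the bromide in one move. On the board we see that O1 is one oxygen of the carboxylate, C6 is the methylene carbon of the allyl bromide, and Br7 is its bromine. The carboxylate stands on a ring carbon that also carries the lactone oxygen and the nitrogen of a second five-membered ring.

The forecaster reasoned that the vinyl group beside C6 should ease the transition state, and that C6 should be open to attack. The forecaster judged bromide a good leaving group. Against this, the forecaster thought that the carboxylate should be a fairly weak nucleophile. Its charge should be spread over two oxygens, and the forecaster expected the lactone oxygen and the ring nitrogen on the next carbon to lower its basicity. The forecaster assumed that contacts of the charge with the allyl hydrogens would have to be partly given up, which should raise the barrier somewhat. The forecaster concluded that these effects should give a barrier above that of a simple basic anion. The forecaster reasoned that the step should release energy, so the transition state should show a stretched carbon-bromine bond and a long forming carbon-oxygen bond.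

We turn now to the height of the barrier. A neural network potential named OrbMol v2 yielded both geometries and energies. Throughout, energies are gas-phase electronic energy, counted from the complex of both partners, if nothing else is said. The calculation arrives at a barrier that comes to 18.9 kcal/mol. The blind guess of 13.0 kcal/mol for the barrier lies 5.9 kcal/mol under the calculated value. The path was followed from a single starting conformer.

We ask next how the charge is shared between the partners. GFN2-xTB gave both the charges and the Wiberg bond orders. The substrate has given up charge at the saddle point, and the allyl bromide has taken up charge at the saddle point.

Now we look at the bond to bromine. The allyl bromide shows C6-Br7 at 1.98 Å at the path's reactant end. Next comes a C6-Br7 bond order of 0.47 at the saddle, with C6-Br7 of length 2.51 Å in the transition structure. The forecast of 2.40 Å for C6-Br7 is 0.11 Å shorter than the calculated value.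

Turning to the new bond, we find O1-C6 measuring 1.45 Å at the end of the path. Beside it stands an O1-C6 bond order of 0.30 at the saddle, with an O1-C6 distance of 2.01 Å at the transition state. The guess of 2.05 Å for O1-C6 is 0.04 Å longer than the calculated value. The potential aims to copy ωB97M-V/def2-TZVPD.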